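The structures of `CC(=O)N1[CH2:6][CH:4]=[C:8](c2cccc([N+](=O)[O-])c2)[CH2:3]1>>CC(=O)n1[cH:6][cH:4][c:8](-c2cccc([N+](=O)[O-])c2)[cH:3]1.[H][H]` show which groups sit on and next to the reacting atoms. C6 and C3, the two ring carbons that each give up a hydrogen, are both bonded to the ring nitrogen, and that nitrogen carries an acetyl group. C3 is also bonded to C8, and C8 bears a phenyl ring with a nitro group on it. C6 is also bonded to C4, a carbon with one hydrogen, and C4 and C8 share the one double bond drawn in the ring. The hydrogens that leave are H6 on C6 and H3 on C3.

As drawn, from left to right, this step is a loss of dihydrogen from a five-membered ring (a 1,4-elimination across the ring). Two bonds break, H6-C6 and C3-H3, and one forms, H6-H3, which gives dihydrogen. The acetyl group and the substituted phenyl ring stay in place on the product ring, which still has five atoms.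

The saddle point and the minima on both sides were optimised at B3LYP-D3(BJ)/def2-SVP in the gas phase, and every other level in this discussion is a single-point calculation on those structures. Three questions are open. How high does the saddle point stand above the reactant? How far does that number differ from one level to another, with the structures held as they are? And what does each level give for the energy between the two sides of the reaction?

Unless something else is named, barriers are counted from the reactant at its lowest located minimum and given in electronic energy, in the gas phase, at B3LYP-D3(BJ)/def2-SVP. The geometry's own level gives a barrier of 57.9 kcal/mol at B3LYP-D3(BJ)/def2-SVP in the gas phase, in electronic energy, above the reactant at its lowest located minimum. The nearest relative by name yields a barrier of 59.4 kcal/mol at B3LYP/def2-SVP//B3LYP-D3(BJ)/def2-SVP in the gas phase, in electronic energy, above the reactant at its lowest located minimum. A different functional and basis set give a barrier of 57.6 kcal/mol at PBE0-D3(BJ)/def2-TZVP//B3LYP-D3(BJ)/def2-SVP in the gas phase, in electronic energy, above the reactant at its lowest located minimum. The same basis set with another functional gives a barrier of 60.6 kcal/mol at ωB97M-V/def2-TZVP//B3LYP-D3(BJ)/def2-SVP in the gas phase, in electronic energy, above the reactant at its lowest located minimum. Another functional again, on a basis set of a different family, gives a barrier of 62.7 kcal/mol at ωB97X-D/6-311+G(d,p)//B3LYP-D3(BJ)/def2-SVP in the gas phase, in electronic energy, above the reactant at its lowest located minimum.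

The reaction energies take the same order of levels. For the product ring and dihydrogen against the reactant, the geometry's own level yields a reaction energy of 15.7 kcal/mol at B3LYP-D3(BJ)/def2-SVP in the gas phase, in electronic energy, between the separate, relaxed molecules of the two sides. Next in the sequence stands a reaction energy of 13.9 kcal/mol at B3LYP/def2-SVP//B3LYP-D3(BJ)/def2-SVP in the gas phase, in electronic energy, between the separate, relaxed molecules of the two sides. Then come a reaction energy of 18.3 kcal/mol at PBE0-D3(BJ)/def2-TZVP//B3LYP-D3(BJ)/def2-SVP in the gas phase, in electronic energy, between the separate, relaxed molecules of the two sides and a reaction energy of 17.2 kcal/mol at ωB97M-V/def2-TZVP//B3LYP-D3(BJ)/def2-SVP in the gas phase, in electronic energy, between the separate, relaxed molecules of the two sides. The sequence closes with a reaction energy of 19.5 kcal/mol at ωB97X-D/6-311+G(d,p)//B3LYP-D3(BJ)/def2-SVP in the gas phase, in electronic energy, between the separate, relaxed molecules of the two sides.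

The remaining question is how far each barrier lies from the value at the geometry's own level. For the nearest relative, with B3LYP-D3(BJ)/def2-SVP as the reference, B3LYP/def2-SVP//B3LYP-D3(BJ)/def2-SVP gives a barrier, counted from the reactant at its lowest located minimum, that is 1.5 kcal/mol higher, in electronic energy in the gas phase. Next, with B3LYP-D3(BJ)/def2-SVP as the reference, PBE0-D3(BJ)/def2-TZVP//B3LYP-D3(BJ)/def2-SVP moves the barrier, counted from the reactant at its lowest located minimum, by no more than 0.3 kcal/mol, in electronic energy in the gas phase: the two values count as about the same. For the level after that, with B3LYP-D3(BJ)/def2-SVP as the reference, ωB97M-V/def2-TZVP//B3LYP-D3(BJ)/def2-SVP gives a barrier, counted from the reactant at its lowest located minimum, that is 2.7 kcal/mol higher, in electronic energy in the gas phase. Finally, with B3LYP-D3(BJ)/def2-SVP as the reference, ωB97X-D/6-311+G(d,p)//B3LYP-D3(BJ)/def2-SVP gives a barrier, counted from the reactant at its lowest located minimum, that is 4.8 kcal/mol higher, in electronic energy in the gas phase.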